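`Clc1cc(Cl)c(cc1)S[CH2:4]c1cc([nH][nH]1)=O.c1cccc2C([N:5](C(c12)=O)[O:9])=O`

The forecaster judged C4 doubly activated in the reaction as drawn: `Clc1cc(Cl)c(cc1)S[CH2:4]c1cc([nH][nH]1)=O.c1cccc2C([N:5](C(c12)=O)[O:9])=O>>c1c(c(S[CH:4]c2[nH][nH]c(c2)=O)ccc1Cl)Cl.c12ccccc1C([N:5]([OH:9])C2=O)=O`.

Read left to right, the step is a hydrogen atom transfer to the phthalimide N-oxyl radical. The forecaster was given the drawings, the bonds that change, the method and the questions, and no number. In the substrate, C4 bears H4, a second hydrogen, a sulfur atom and a carbon of a five-membered ring with two adjacent nitrogens. In the phthalimide oxyl, O9 stands on N5. C4-H4 breaks and H4-O9 forms.

What would activate C4? The forecaster reasoned that the adjacent sulfur would donate lone-pair density into the developing radical centre. It reasoned that the pyrazolone ring would delocalise the spin through its pi system. The combination should weaken the carbon-hydrogen bond to below the strength of the oxygen-hydrogen bond in the hydroxy imide.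

What would the radical bring to the step? The forecaster argued that the two imide carbonyl groups would make the oxyl oxygen electrophilic. It reasoned that the carbon next to sulfur would be a polarity-matched partner, and that charge transfer should stabilise the transition state. The forecaster reasoned that planarisation at C4 and alignment of the sulfur and ring orbitals would be only partly realised at the transition state. It concluded that the barrier would fall less than the reaction energy alone might suggest.

How would the two bonds to H4 look at the transition state? The forecaster pictured a geometry close to symmetric. It expected C4-H4 to be stretched. It expected H4-O9 to be long because the transfer would be not far advanced.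

How high is the step? Both geometries and energies were obtained with OrbMol v2, which is a neural network potential. The potential imitates ωB97M-V/def2-TZVPD. Every electronic energy holds a correction from a small network trained on similar steps at the potential's target DFT level. Gas-phase electronic energy is meant, counted from the partners' complex. For the step as a whole the calculation reports a 1.4 kcal/mol reaction energy, from one end of the path to the other, where the products stay together as one complex. The guess that the carbon-hydrogen bond would be the weaker implied a downhill step, which did not hold at this level, counted from complex to complex. The climb comes out as an activation barrier of 19.0 kcal/mol. The blind guess of 10.0 kcal/mol for the barrier proved 9.0 kcal/mol too low. The start is one located arrangement of the partners, in one conformer, which need not be the lowest.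

What does the oxyl group look like across the step? The optimised structures show N5-O9 of length 1.25 Å at the reactant end of the path, N5-O9 at 1.32 Å in the transition state and N5-O9 at 1.37 Å at the product end.

And the bond that breaks? The computation yields C4-H4 at 1.09 Å at the path's reactant end and C4-H4 at 1.33 Å at the saddle point. The forecast of 1.27 Å for C4-H4 proved 0.06 Å too short.

That leaves the new bond to oxygen, which appears with H4-O9 measuring 0.97 Å in the path's last minimum and H4-O9 at 1.23 Å at the saddle. The forecast of 1.26 Å for H4-O9 lay 0.03 Å too long. Electronic energies contain no zero-point energy, and a hydrogen moves in this step. Not drawn is a hydrogen bond at all three points, from a hydrogen on nitrogen that stays on its atom to a carbonyl oxygen (two bonds from N5).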